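`O=[N+]([O-])[C@H:6]1[CH:1]=[N:3][CH2:9]1`

A: The nitro group sits on C6, which also carries one hydrogen and has two ring neighbours, C1 and the methylene carbon C9. Next to C6 stands C1, with one hydrogen and a double bond to the ring nitrogen N3. The step as drawn is `O=[N+]([O-])[C@H:6]1[CH:1]=[N:3][CH2:9]1>>O=[N+]([O-])/[CH:6]=[CH:1]/[N:3]=[CH2:9]`.

B: What is the ring on the left?

A: A four-membered ring of three carbons and one nitrogen.

B: And on the right there is no ring at all. Which bond has to go?

A: C6-C9, the bond between the carbon with the nitro group and the methylene carbon. Cutting it opens the ring into a chain.

B: What happens to the remaining ring bonds?

A: C6-C1 rises to a double bond, N3-C9 rises to a double bond, and C1-N3 drops to a single bond.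

B: Does any atom change partners beyond that?

A: No hydrogen shifts: C6 and C1 keep one each and C9 keeps two. The nitro group stays on C6. No new pair of atoms becomes bonded, so the product is an isomer of the reactant.

B: What does the chain look like?

A: The nitro group stands at one end of the C6-C1 double bond and N3 at the other, trans as drawn. The chain ends in the methylene carbon C9.

B: And the stereocentre at C6?

A: In the reactant C6 bears four different groups. In the product C6 is a doubly bonded carbon with three neighbours, so the drawn stereocentre is gone.

B: How high is the saddle point between the ring and the chain?

A: Energies are electronic, at B3LYP-D3(BJ)/def2-SVP; the barrier is counted from the minimum at the reactant end of the path; each number in a solvent rests on single points at the gas-phase geometries and is set against the gas phase; 0.5 kcal/mol or less counts as about the same. The calculation finds a barrier of 28.8 kcal/mol in the gas phase.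

B: In acetonitrile the conductor-like model lowers the barrier by 0.4 kcal/mol and SMD raises it by 0.8 kcal/mol: the first counts as about the same as in the gas phase. In toluene the conductor-like model lowers the barrier by 0.2 kcal/mol and SMD raises it by 0.6 kcal/mol: the first counts as about the same as in the gas phase.

A: Between the two solvents in the conductor-like model the barrier differs by 0.2 kcal/mol, which counts as about the same. The charges are IAO charges.

B: The labelled atoms are the ring atoms as drawn, C6 with the nitro group, C1, N3 and the methylene carbon C9, and at them C6-C9 breaks, C6-C1 and N3-C9 rise to double bonds, and C1-N3 drops to a single bond.

A: Signs aside, the labelled atoms bear about as much charge at the transition state as at the reactant end of the path. In every 100 steps computed alike whose labelled atoms bear about as much charge, signs aside, at the transition state, acetonitrile in the conductor-like model lowers the barrier in 51, raises it in 16 and leaves it about the same in 33: this step belongs to the 33 with about the same barrier; in SMD acetonitrile raises this step's barrier.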